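The triazine `Clc1ccc(-[c:6]2nc[cH:4][n:1][n:5]2)cc1` carries a chlorophenyl group on C6, with the chlorine para to the bond that joins the two rings, and a hydrogen on C4. C6 and C4 stand para to each other in the six-membered ring, and the bonded pair N5 and N1 links them along one side: N5 is attached to C6, N1 to C4. Along the other side lie a ring nitrogen, attached to C6, and a ring carbon bearing hydrogen, attached to C4. The alkyne `[CH:9]#[C:2]c1cccs1` carries a thienyl group on C2, attached through the thiophene carbon next to sulfur, and a hydrogen on its terminal carbon, C9. The reaction as drawn is `Clc1ccc(-[c:6]2nc[cH:4][n:1][n:5]2)cc1.c1csc([C:2]#[CH:9])c1>>Clc1ccc(-[c:6]2nc[cH:4][c:2](-c3cccs3)[cH:9]2)cc1.[N:1]#[N:5]`.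

The step drawn here, read from left to right, is a Diels-Alder reaction of a triazine or pyridazine with an alkyne in which dinitrogen leaves in the same kinetic step. From the saddle point the path followed at this level leads down to the aromatic ring and dinitrogen and passes the bicyclic adduct's geometry without stopping at a minimum.

Two bonds form between the partners. C6-C9 joins the ring carbon bearing the chlorophenyl group to the terminal alkyne carbon, and C4-C2 joins the ring carbon bearing hydrogen to the alkyne carbon bearing the thienyl group. Two bonds of the triazine break, C6-N5 and N1-C4, and N5-N1 becomes the triple bond of dinitrogen, `N#N`. The alkyne triple bond C9-C2 becomes a bond of the new ring. What is new in `Clc1ccc(-[c:6]2[cH:9][c:2](-c3cccs3)[cH:4]cn2)cc1` is a pyridine ring, in which C6 bears the chlorophenyl group and stands next to the ring nitrogen, C9 and C4 each bear hydrogen, and C2 bears the thienyl group.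

Both barriers count from the separated molecules, at B3LYP-D3(BJ)/def2-SVP, with geometries and harmonic frequencies of that level, as ideal gases at 298.15 K and 1 atm each; in this class two molecules meet at the saddle point. To the electronic barrier are added the changes in zero-point energy and thermal enthalpy and the entropy term, which is minus the temperature times the change in entropy. The electronic barrier of this step, 21.5 kcal/mol, becomes 34.8 kcal/mol in free energy: the correction amounts to +13.3 kcal/mol. By itself the entropy term is +13.3 kcal/mol: two molecules that moved freely are one unit at the saddle point, and that motion is now vibration. The class is counted over 296 steps: their median correction is +14.1 kcal/mol, and four in five of them fall between +12.9 kcal/mol and +15.4 kcal/mol; the step told here lies inside that range. The rule to carry over: electronic barrier plus 14.1 kcal/mol gives the barrier in free energy, within 1.3 kcal/mol for at least four in five counted steps. Applied here the rule yields 35.6 kcal/mol, the calculation 34.8 kcal/mol; that leaves 0.8 kcal/mol, which is inside the margin.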